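On the diene `C/[CH:9]=[CH:6]/[CH:8]=[CH2:3]` the two ends of the reacting unit differ. C9 carries a methyl group and C3 is an unsubstituted methylene end, with C6 and C8 between them. On the aldehyde `C1COC([CH:1]=[O:4])O1` the carbon C1 bears a dioxolane ring, a five-membered ring with two oxygens, attached through the carbon between those oxygens. O4 is doubly bonded to C1 and carries nothing else.

Which bonds can form between these two molecules? C1 and O4 must each join one end of the diene, and there are two ways to assign them. On the meta paths, drawn here as `C/[CH:9]=[CH:6]/[CH:8]=[CH2:3].C1COC([CH:1]=[O:4])O1>>C[C@H:9]1[CH:6]=[CH:8][CH2:3][C@H:1](C2OCCO2)[O:4]1`, C3-C1 and C9-O4 form. On the ortho paths, drawn here as `C/[CH:9]=[CH:6]/[CH:8]=[CH2:3].C1COC([CH:1]=[O:4])O1>>C[C@@H:9]1[CH:6]=[CH:8][CH2:3][O:4][C@H:1]1C1OCCO1`, C9-C1 and C3-O4 form. Both ways close a six-membered ring containing one ring oxygen. C1-O4, C3-C8 and C6-C9 drop to single bonds, and the central C6-C8 bond gains double-bond character. Each of the two ways comes as an endo path and an exo path. The endo meta path gives `C[C@H]1C=CC[C@@H](C2OCCO2)O1`, and the endo ortho path gives `C[C@H]1C=CCO[C@H]1C1OCCO1`.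

Which of the four paths should have the lowest barrier? The forecaster reasoned that the polarized carbonyl would decide the regiochemistry. It reasoned that C1 would be the electron-poor end and would seek the diene terminus with the most electron density. The forecaster thought that the methyl on C9 would push density toward C3. It argued that positive character would develop on the carbon next to the methyl and that the methyl would stabilize it. The forecaster expected that the meta paths would have lower barriers than the ortho paths. It expected that the endo meta path would have the lowest barrier through attractive contact with the diene and that the exo meta path would lie a little above it. The forecaster reasoned that on the ortho paths the dioxolane ring and the methyl would press on each other. It expected that the exo approach would ease this contact and that the endo ortho path would have the highest barrier.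

The setting, unless another is named: electronic energy, ωB97M-V/def2-TZVP//B3LYP-D3(BJ)/def2-SVP, the gas phase, with a barrier measured from the separated molecules. The blind forecast that the barriers would rise in the order the endo meta path, the exo meta path, the exo ortho path and the endo ortho path does not hold: in rising order of the barrier in electronic energy above the separated molecules at ωB97M-V/def2-TZVP//B3LYP-D3(BJ)/def2-SVP in the gas phase: the endo meta path, 16.4 kcal/mol, and the exo meta path, 16.6 kcal/mol, about the same; the endo ortho path, 20.4 kcal/mol; the exo ortho path, 21.5 kcal/mol.

Bond orders are Wiberg bond orders in the IAO basis and charges are IAO charges, at B3LYP-D3(BJ)/def2-SVP. How far have the new bonds come at each transition state? C3-C1 stands at 49% of its change in bond order at the transition state of the endo meta path, and C9-O4 stands at 28% of its change in bond order. C3-C1 is further along than C9-O4 at the transition state of the endo meta path, and the transition state of the endo meta path is early. Turning to the exo meta path, C3-C1 stands at 48% of its change in bond order at the transition state of the exo meta path, and C9-O4 stands at 31% of its change in bond order. At the transition state of the exo meta path, C3-C1 is further along than C9-O4, and the transition state of the exo meta path is early.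

The ortho pair comes next. C9-C1 stands at 47% of its change in bond order at the transition state of the endo ortho path, and C3-O4 stands at 36% of its change in bond order. C9-C1 stands at 45% of its change in bond order at the transition state of the exo ortho path, and C3-O4 stands at 38% of its change in bond order. For this pair, the transition state of the endo ortho path is central, and the transition state of the exo ortho path is central.

How do the two meta paths stand to one another? The barrier in electronic energy above the separated molecules at ωB97M-V/def2-TZVP//B3LYP-D3(BJ)/def2-SVP in the gas phase of the exo meta path and that of the endo meta path lie 0.2 kcal/mol apart, which counts as about the same. The endo meta path and the exo meta path lie too close to name a winner. Across the fork between the two regiochemistries, the barrier in electronic energy above the separated molecules at ωB97M-V/def2-TZVP//B3LYP-D3(BJ)/def2-SVP in the gas phase of the endo meta path lies 4.0 kcal/mol below that of the endo ortho path. On the exo ortho side, the barrier in electronic energy above the separated molecules at ωB97M-V/def2-TZVP//B3LYP-D3(BJ)/def2-SVP in the gas phase of the endo meta path lies 5.1 kcal/mol below that of the exo ortho path.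

A second set of barriers comes from the method used for the geometries. Here the calculation gives a 10.5 kcal/mol barrier in electronic energy above the separated molecules at B3LYP-D3(BJ)/def2-SVP in the gas phase on the endo meta path. Beside it stands a 10.6 kcal/mol barrier in electronic energy above the separated molecules at B3LYP-D3(BJ)/def2-SVP in the gas phase on the exo meta path. The ortho pair comes to a 14.4 kcal/mol barrier in electronic energy above the separated molecules at B3LYP-D3(BJ)/def2-SVP in the gas phase on the endo ortho path. Its exo partner has a 14.9 kcal/mol barrier in electronic energy above the separated molecules at B3LYP-D3(BJ)/def2-SVP in the gas phase on the exo ortho path.

Charges give another view of the saddle points. At the two diene ends the optimised structures show C3 with a charge of -0.29 e at the transition state of the endo meta path and C9 with a charge of 0.02 e. The ortho counterpart has C9 with a charge of -0.13 e at the transition state of the endo ortho path and C3 with a charge of -0.13 e. The oxygen of the former carbonyl offers a contrast across all four paths. The meta pair shows O4 with a charge of -0.50 e at the transition state of the endo meta path and O4 with a charge of -0.48 e at the transition state of the exo meta path. The ortho pair shows O4 with a charge of -0.46 e at the transition state of the endo ortho path and O4 with a charge of -0.44 e at the transition state of the exo ortho path.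

Does the charge on O4 go along with the barrier here?

Among the four paths, in every pair that differs in both, the lower barrier in electronic energy above the separated molecules at ωB97M-V/def2-TZVP//B3LYP-D3(BJ)/def2-SVP in the gas phase goes with the more negative charge on O4 at the transition state; in two further pairs the barrier differs though that charge does not.

The reaction energies come next. For the endo meta product the computed value is a reaction energy of -33.7 kcal/mol in electronic energy between the separate, relaxed molecules of the two sides at ωB97M-V/def2-TZVP//B3LYP-D3(BJ)/def2-SVP in the gas phase on the endo meta path. Beside it stands a reaction energy of -32.7 kcal/mol in electronic energy between the separate, relaxed molecules of the two sides at ωB97M-V/def2-TZVP//B3LYP-D3(BJ)/def2-SVP in the gas phase on the exo meta path. The ortho products come to a reaction energy of -29.4 kcal/mol in electronic energy between the separate, relaxed molecules of the two sides at ωB97M-V/def2-TZVP//B3LYP-D3(BJ)/def2-SVP in the gas phase on the endo ortho path. The last of the four has a reaction energy of -30.4 kcal/mol in electronic energy between the separate, relaxed molecules of the two sides at ωB97M-V/def2-TZVP//B3LYP-D3(BJ)/def2-SVP in the gas phase on the exo ortho path.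

Does the reaction energy go along with the barrier here?

Among the four paths, in every pair that differs in both, the lower barrier in electronic energy above the separated molecules at ωB97M-V/def2-TZVP//B3LYP-D3(BJ)/def2-SVP in the gas phase goes with the lower reaction energy between the separate, relaxed molecules of the two sides; in one further pair the barrier differs though the reaction energy does not.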